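The forecaster had the two drawn structures, the bonds that change, the method and the medium. It had no energy, no length and no bond order from the calculation.

What do the structures show? The reactant `C[C:5]12N[C:8]1(O)[N:9]=[CH:1]2` has a three-membered ring and a four-membered ring that share the atoms C5 and C8. C5 bears a methyl group and C8 bears a hydroxyl group. The unlabelled nitrogen with its hydrogen bridges C5 and C8, while N9 and C1 close the four-membered ring. The one bond that breaks is C8-C5. With it gone, the two small rings merge into the single five-membered ring of the product `C[c:5]1[nH][c:8](O)[n:9][cH:1]1`.

How high would the barrier be? The forecaster reasoned that the shared bond is weakened by belonging to both small rings at once. It thought that the methyl and hydroxyl groups would steady the two carbons as they part, and that the lone pair of the bridging nitrogen could assist. The forecaster concluded that the barrier should be smaller than that of an ordinary pericyclic reaction.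

Where on the path would the saddle point lie? The forecaster argued that the product should lie very much below the reactant. It inferred that the transition state would therefore look like the reactant and be early. The breaking bond was expected to need only a limited stretch before the delocalised ring began to repay the cost.

Now the calculation, beginning with the geometry of the breaking bond. The optimised structures have C8-C5 at 1.48 Å at the reactant end of the path and C8-C5 at 1.71 Å at the transition state. On this length, the forecast of 1.95 Å for C8-C5 is 0.24 Å longer than the calculated value.

How far has the bond changed in electronic terms? For what comes next, the bond orders are of Wiberg's kind, in the IAO basis and the charges are IAO charges, at B3LYP-D3(BJ)/def2-SVP. The saddle point carries a C8-C5 bond order of 0.52 at the transition state, and C8-C5 stands at 48% of its change in bond order. Around the ring it shows a C5-C1 bond order of 1.18, a C1-N9 bond order of 1.56 and a C8-N9 bond order of 0.99. The charges on the two parting carbons can be read in pairs. The calculation finds C5 with a charge of 0.02 e at the reactant end of the path and C5 with a charge of -0.08 e at the transition state. Its partner appears as C8 with a charge of 0.40 e at the reactant end of the path and C8 with a charge of 0.52 e at the transition state. Along the whole way the path runs in one stage. As to the position of the saddle point, the blind forecast that the transition state would be early does not hold: this is a central transition state.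

What remains is the energy. The convention is this: barriers are counted from the minimum at the reactant end of the path; unless something else is named they are given in electronic energy, in the gas phase, at ωB97M-V/def2-TZVP//B3LYP-D3(BJ)/def2-SVP. Between reactant and product the computed path has a -80.7 kcal/mol reaction energy in electronic energy between the minima at the two ends of the path at ωB97M-V/def2-TZVP//B3LYP-D3(BJ)/def2-SVP in the gas phase. The climb to the saddle point comes out as a barrier of 14.7 kcal/mol in electronic energy above the minimum at the reactant end of the path at ωB97M-V/def2-TZVP//B3LYP-D3(BJ)/def2-SVP in the gas phase. The blind forecast of 22.0 kcal/mol for the barrier in electronic energy above the minimum at the reactant end of the path at ωB97M-V/def2-TZVP//B3LYP-D3(BJ)/def2-SVP in the gas phase lies 7.3 kcal/mol over the calculated value.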